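`C/N=[CH:8]/[CH2:7][N:1]=[C:6](C)C`

The forecaster thought first of a carbon group shifting over a bridge of three atoms. It pictured C8 sliding from C7 to C6, and it reasoned that N1 and its two carbon neighbours would carry the delocalised electrons meanwhile.

What do the drawn structures say? The reactant is `C/N=[CH:8]/[CH2:7][N:1]=[C:6](C)C` and the product is `C/N=[CH:8]\[C:6](C)(C)[N:1]=[CH2:7]`. C7-C8 breaks and C6-C8 forms. C6-N1 drops to a single bond, and C7-N1 rises to a double bond. The reacting atoms C6, N1, C7 and C8 make a ring of four atoms at the transition state.

How high would the barrier be? The forecaster reasoned that a shift of this kind would be intrinsically costly, with two long and weak partial bonds. It thought that the migrating carbon would gain no new stabilisation. The forecaster argued that the bridge with its nitrogen should bring the cost down against a purely hydrocarbon shift, and it concluded that the barrier would nonetheless lie where formally forbidden pericyclic steps lie.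

Where would the transition state stand? The forecaster judged that the product should lie above the reactant, because a quaternary carbon and a less substituted imine double bond would arise. It reasoned that this would pull the transition state toward the product side, but that the four-centre arrangement would keep it nearly symmetric. Its guess was a central position.

How long would the two partial bonds be? The forecaster pictured C8 roughly equidistant from C6 and C7. It expected the forming bond to be slightly longer than the breaking one, since the forecaster thought the more substituted terminus would keep C8 off.

Now the geometry of the saddle point. The calculation gives lengths of 2.41 Å for C6-C8 and 2.32 Å for C7-C8 at the transition state.

How far has each bond changed there? A word on definitions: the bond orders are of Wiberg's kind, in the IAO basis and the charges are IAO charges, at B3LYP-D3(BJ)/def2-SVP on the data set's geometries. The calculation gives C6-C8 with a bond order of 0.28 at the transition state and C7-C8 with a bond order of 0.33. The two bonds to N1 appear as C7-N1 with a bond order of 1.42 and C6-N1 with a bond order of 1.41. On the shares of change: C6-C8 stands at 28% of its change in bond order, and C7-C8 stands at 68% of its change in bond order. On average the two forming and breaking bonds stand at 48% of their change in bond order.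

What about the energies? By convention, energies are given in electronic energy at B3LYP-D3/TZVP in the gas phase, unless something else is named, and a barrier is counted from the reactant as the data set optimised it on its own. The energies are the RGD1 data set's own, at B3LYP-D3/TZVP; the set assigned the saddle point to this reaction with a trained classifier and reports no path followed from it at a DFT level; bond orders and charges are ours, at B3LYP-D3(BJ)/def2-SVP on the data set's geometries. The calculation gives a barrier in electronic energy at B3LYP-D3/TZVP in the gas phase (above the reactant as the data set optimised it on its own) that comes to 79.9 kcal/mol. Between the two sides it gives a 12.0 kcal/mol reaction energy in electronic energy at B3LYP-D3/TZVP in the gas phase (between the molecules of the two sides, each as the data set optimised it on its own). For the way back it gives a reverse barrier of 67.9 kcal/mol in electronic energy at B3LYP-D3/TZVP in the gas phase (above the product as the data set optimised it on its own).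

What became of each item? On the barrier: the blind forecast of 48.0 kcal/mol for the barrier in electronic energy at B3LYP-D3/TZVP in the gas phase (above the reactant as the data set optimised it on its own) was 31.9 kcal/mol too low. On the position of the saddle point: the blind forecast that the transition state would be central holds: the saddle point is central. On the forming bond: the blind forecast of 2.25 Å for C6-C8 at the transition state was 0.16 Å too short. On the breaking bond: the forecast of 2.20 Å for C7-C8 was 0.12 Å too short, which counts as a hit.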